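Which bonds change in this step, and how high is its barrier?

Let us start from the drawing: `COC[C@@:1]1(C)[C:6](=O)[CH:9]=[C:3]1C>>COC/[C:1](C)=[C:3](\C)[CH:9]=[C:6]=O`. The step drawn here, read from left to right, is an electrocyclic ring opening of a cyclobutenone to a vinylketene.

Take the groups atom by atom. The reactant, `COC[C@@:1]1(C)[C:6](=O)[CH:9]=[C:3]1C`, holds a four-membered ring of C1, C6, C9 and C3. C1 is the saturated ring carbon. It carries a methyl group and a methoxymethyl group, and its other two bonds go to C6 and C3. Its four neighbours are all different, and the drawing marks it as a stereocentre. C6 is the ring's carbonyl carbon, with a double bond to oxygen and no further substituent. C9 bears one hydrogen and has a double bond to C3. C3 carries a methyl group of its own. The ether oxygen of the methoxymethyl group is one methylene carbon away from C1, and its bonds stay as they are.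

Now the changes between the labelled atoms. C6-C1 breaks, and the ring is gone. C9-C3 drops to a single bond. C6-C9 rises to a double bond, and C3-C1 rises to a double bond. As drawn, no bond forms between atoms that were unbonded.

The product, `COC/[C:1](C)=[C:3](\C)[CH:9]=[C:6]=O`, is an open chain. C6 now has two neighbours, its oxygen and C9, with a double bond to each. C1 has three neighbours and is a stereocentre no more. The new double bond between C1 and C3 has a stereochemistry of its own: as drawn, the methoxymethyl group on C1 and the methyl group on C3 lie cis across it.

Counted from the reactant at its lowest located minimum; in this class one molecule passes through the saddle point; all at B3LYP-D3(BJ)/def2-SVP in the gas phase, the geometries and harmonic frequencies too. Added here is the change in zero-point energy, the energy that a molecule's vibrations keep even at absolute zero. 29.0 kcal/mol in electronic energy, 27.4 kcal/mol with zero-point energy: a correction of -1.6 kcal/mol. 606 reactions counted for the class: a median correction of -1.7 kcal/mol, four in five between -1.9 kcal/mol and -1.5 kcal/mol. What to try on a further reaction of the class: take off 1.7 kcal/mol, allow a margin of 0.2 kcal/mol; at least four cases in five stayed inside that. Here: 27.3 kcal/mol with the median correction, 27.4 kcal/mol by the calculation: 0.1 kcal/mol apart, inside the margin.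

How often such an estimate holds was counted on some computed cases of the class; for further cases it may hold less often.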